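`C=[C:8]([NH:5][C:2]#N)[NH:4]C`

Student: When somebody quotes a barrier for this step, how far does the number depend on the level that is named with it?

Tutor: Let us begin with the bonds. N4-C2 forms, while N5-C2 breaks and N4-C8 breaks. The bond N5-C8, drawn single in the reactant, rises to a double bond in the product. Now look at the reactant `C=[C:8]([NH:5][C:2]#N)[NH:4]C`. C8 carries a methylene end and two nitrogen atoms. N4 bears a methyl group, and N5 bears the cyano group whose carbon is C2. In this step the cyano group passes from N5 to N4, and N4 lets go of C8. What leaves is `C[NH:4][C:2]#N`, and what stays is `C=[C:8]=[NH:5]`. The whole change reads `C=[C:8]([NH:5][C:2]#N)[NH:4]C>>C[NH:4][C:2]#N.C=[C:8]=[NH:5]`.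

At the saddle point the reacting atoms N4, C2, N5 and C8 form a ring of four atoms. One molecule turns into two, and the drawn structures give no energy for that. How high is the climb to this saddle point? What does each level make of it, when the structures of the saddle point and of the minima on both sides are optimised once and every further level is a single point on them? How many kcal/mol lie between the reaction's two ends?

Before any energy you need the convention: the level is B3LYP-D3(BJ)/def2-SVP in the gas phase and the energies are given in electronic energy, unless something else is named; a barrier is counted from the minimum at the reactant end of the path.

Now the barriers, one level after another: keeping the structures of the saddle point and of the minima on both sides as B3LYP-D3(BJ)/def2-SVP gave them, the barrier in electronic energy above the minimum at the reactant end of the path in the gas phase is 64.4 kcal/mol at B3LYP-D3(BJ)/def2-SVP, 62.6 kcal/mol at M06-2X/def2-TZVP and 61.3 kcal/mol at ωB97M-V/def2-TZVP.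

The reaction energies come next, in the same order of levels. The geometry's own level yields a reaction energy in electronic energy between the minima at the two ends of the path at B3LYP-D3(BJ)/def2-SVP in the gas phase that comes to 21.3 kcal/mol. On the same structures the next single point has a reaction energy in electronic energy between the minima at the two ends of the path at M06-2X/def2-TZVP//B3LYP-D3(BJ)/def2-SVP in the gas phase that comes to 20.1 kcal/mol. The third of the levels comes out with a reaction energy in electronic energy between the minima at the two ends of the path at ωB97M-V/def2-TZVP//B3LYP-D3(BJ)/def2-SVP in the gas phase that comes to 19.6 kcal/mol.

That leaves your actual question, which is about the shifts against the geometry's own level. For the barrier, going from B3LYP-D3(BJ)/def2-SVP to M06-2X/def2-TZVP//B3LYP-D3(BJ)/def2-SVP, in electronic energy in the gas phase, lowers the barrier, counted from the minimum at the reactant end of the path, by 1.9 kcal/mol. As for the other single point, going from B3LYP-D3(BJ)/def2-SVP to ωB97M-V/def2-TZVP//B3LYP-D3(BJ)/def2-SVP, in electronic energy in the gas phase, lowers the barrier, counted from the minimum at the reactant end of the path, by 3.1 kcal/mol.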